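A: Start with the ring of `C1CCC([C:7]2=[CH:3][CH2:9]O[CH2:6]2)C1`. It has five members, and the ring oxygen is bonded to both C6 and C9. C6 carries H6 and C9 carries H9, each beside a second hydrogen. A cyclopentyl group sits on C7, which is bonded to C6 and double-bonded to C3, and C3 is bonded to C9.

B: So the oxygen stands between the two carbons that hold the named hydrogens. And the whole step as drawn?

A: Here it is: `C1CCC([C:7]2=[CH:3][CH2:9]O[CH2:6]2)C1>>C1CCC([c:7]2[cH:3][cH:9]o[cH:6]2)C1.[H][H]`. On the right stand a furan ring, with the cyclopentyl group still on C7, and a hydrogen molecule made from H6 and H9.

B: Which bonds have to change to get there?

A: C9-H9 and H6-C6 break, and H6-H9 forms. C6-C7 and C3-C9 rise to double bonds, and C7-C3 drops to a single bond. The step drawn here, read from left to right, is a loss of dihydrogen from a five-membered ring (a 1,4-elimination across the ring).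

B: What would someone holding only these structures have looked for?

A: The forecaster mistakenly reasoned that the two ring positions bearing H6 and H9 were related by symmetry, which they would be only if C7 and C3 were substituted alike.

B: Yet C7 carries the group and C3 carries a hydrogen.

A: The forecaster thought the cyclopentyl group would perturb the two halves of the ring slightly. It expected the bond changes to advance together, along a path of one stage with no intermediate.

B: And the cost of the step?

A: The forecaster judged that breaking two strong carbon-hydrogen bonds would be costly, and that the forming furan ring would pay back part of that cost. The forecaster inferred a barrier from that balance.

B: What about the place of the transition state on the path?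

A: The forecaster reasoned that the gain of the furan ring would pull the transition state toward the reactant side, and that the remaining cost of the step would hold it near the middle. It concluded that the transition state should be central.

B: Then to the calculation. On what footing do its figures stand?

A: Energies are given in electronic energy at B3LYP-D3(BJ)/def2-SVP in the gas phase, unless something else is named, and a barrier is counted from the minimum at the reactant end of the path. Also, by bond order is meant the Wiberg bond order in the IAO basis.

B: Which part of the molecule should we watch on the way up?

A: The three bonds around H6 and H9 are the ones to watch: at 27% of the stretch of the path in which the bonds change the electronic energy at B3LYP-D3(BJ)/def2-SVP in the gas phase is 48.7 kcal/mol above the minimum at the reactant end of the path, with H6-H9 at 1.21 Å (bond order 0.26), H6-C6 at 1.41 Å (0.62), C9-H9 at 1.41 Å (0.62).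

B: Where along the stretch does the transition state lie?

A: The transition state comes at 37% of the stretch of the path in which the bonds change. As to its position, the blind forecast that the transition state would be central holds: judged by how far the bond changes have come, the transition state is central.

B: And what does the molecule look like at that point?

A: The same three bonds tell it: at 37% of the stretch of the path in which the bonds change the electronic energy at B3LYP-D3(BJ)/def2-SVP in the gas phase is 51.5 kcal/mol above the minimum at the reactant end of the path, with H6-H9 at 1.06 Å (bond order 0.43), H6-C6 at 1.51 Å (0.46), C9-H9 at 1.51 Å (0.46).

B: How high is that saddle point?

A: The calculation puts the climb at a barrier of 51.5 kcal/mol in electronic energy above the minimum at the reactant end of the path at B3LYP-D3(BJ)/def2-SVP in the gas phase. Right beside it stands a barrier of 54.4 kcal/mol in electronic energy above the minimum at the reactant end of the path at ωB97M-V/def2-TZVP//B3LYP-D3(BJ)/def2-SVP in the gas phase. The blind forecast of 47.0 kcal/mol for the barrier in electronic energy above the minimum at the reactant end of the path at B3LYP-D3(BJ)/def2-SVP in the gas phase lies 4.5 kcal/mol under the calculated value.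

B: Do C9-H9 and H6-C6 go together, or one after the other?

A: Along the path C9-H9 and H6-C6 change together. Their marks along the path are these: C9-H9 is half changed at 37% of the stretch of the path in which the bonds change, and H6-C6 is half changed at 37% of that stretch.

B: And the new bond between the two hydrogens, H6-H9?

A: H6-H9 is half changed at 41% of that stretch. On the sequence of the changes, the blind forecast that the two bonds would change together along the path is left without a verdict here. The forecast that the path would run in one stage holds: along the path the bonds change in one stage.

B: What do the carbons and the two hydrogens look like toward the end of that stretch?

A: The last point to read is this one: at 95% of the stretch of the path in which the bonds change the electronic energy at B3LYP-D3(BJ)/def2-SVP in the gas phase is 25.2 kcal/mol above the minimum at the reactant end of the path, with H6-H9 at 0.77 Å (bond order 0.93), H6-C6 at 2.10 Å (0.05), C9-H9 at 2.11 Å (0.05). At 95% of that stretch the path is not yet at its end: the energy there lies 12.8 kcal/mol above the minimum at the product end of the path. The whole step has a reaction energy of 12.4 kcal/mol in electronic energy between the minima at the two ends of the path at B3LYP-D3(BJ)/def2-SVP in the gas phase.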